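In `FC(F)(F)[C:7]([CH:4]=[CH2:5])=[CH2:2].N#C[C:8]#[C:3]C#N>>N#C[C:8]1=[C:3](C#N)[CH2:2][C:7](C(F)(F)F)=[CH:4][CH2:5]1`, two bonds have to be made, C5-C8 and C2-C3, and no bond has to be broken outright. As drawn, from left to right, this step is a Diels-Alder reaction with an alkyne as the dienophile. Two molecules stand on the left. The diene `[CH2:5]=[CH:4][C:7](=[CH2:2])C(F)(F)F` is a chain of four carbons with its double bonds at C7-C2 and C5-C4; C2 and C5 are its methylene ends, and C7 carries the trifluoromethyl group. The alkyne `N#C[C:8]#[C:3]C#N` has its triple bond at C8-C3, and each of these two carbons carries a cyano group. One molecule stands on the right: `N#C[C:8]1=[C:3](C#N)[CH2:2][C:7](C(F)(F)F)=[CH:4][CH2:5]1`, a six-membered ring of carbon atoms. Each new bond joins a methylene carbon of the diene to a cyano-bearing carbon of the alkyne. Within the diene unit, C7-C2 drops to a single bond, C5-C4 drops to a single bond, and C4-C7 rises to a double bond. In the alkyne unit, C8-C3 drops from a triple to a double bond. The alkyne is alike at its two ends, whereas the diene differs at its two ends: the new bond at C2 stands next to C7, which bears the trifluoromethyl group, and the new bond at C5 stands next to C4, which bears a hydrogen. In this class two molecules become one; everything here is at B3LYP-D3(BJ)/def2-SVP in the gas phase, the geometries and harmonic frequencies too; a reaction energy here is the product side's energy less the reactant side's, taken between the separate, relaxed molecules of the two sides. In electronic energy the reaction energy is -68.9 kcal/mol, with zero-point energy -64.7 kcal/mol: this step's correction comes to +4.2 kcal/mol. Every vibration keeps some energy even at absolute zero, its zero-point energy; two molecules end as one, so free motion has turned into further vibrations, and the product side holds more zero-point energy. Over 22,029 computed steps of every class in which two molecules become one (up to 28 non-hydrogen atoms), the middle one of the corrections is +4.5 kcal/mol; four in five stay between +3.4 kcal/mol and +5.6 kcal/mol; for a similar step of a class not counted here: add 4.5 kcal/mol to its electronic reaction energy; margin 1.1 kcal/mol. That margin comes from the classes counted, most of them cycloadditions, and holds less often outside them. In this one class 121 steps are counted: median correction +4.5 kcal/mol, four fifths of them between +3.7 kcal/mol and +5.2 kcal/mol; the step told here stands inside that range. To estimate the reaction energy with zero-point energy of a further step of this class, add 4.5 kcal/mol to its electronic reaction energy and allow 0.8 kcal/mol, as far as that range reaches from the median; what the margin covers is the correction's spread, not the error of a reaction energy. The coarser rule, worked on this step, gives -64.4 kcal/mol where the calculation has -64.7 kcal/mol: 0.3 kcal/mol apart, inside the coarser rule's margin of 1.1 kcal/mol. By the class's median, -68.9 kcal/mol plus 4.5 kcal/mol, the estimate for this step is -64.4 kcal/mol: a gap of 0.3 kcal/mol to the computed -64.7 kcal/mol, inside the class's margin of 0.8 kcal/mol; on this step neither rule is the closer.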